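`C[Si:3](C)(C)[CH2:1][C:5](Cc1ncco1)=[O:2]>>C[Si:3](C)(C)[O:2][C:5](Cc1ncco1)=[CH2:1]`

`COCC[C:5](=[O:2])[CH2:1][Si:3](C)(C)C>>COCC[C:5]([O:2][Si:3](C)(C)C)=[CH2:1]`

Taken from left to right as drawn, the one reaction is a 1,3-shift of a silyl group from carbon to oxygen and so is the other.

The single change between the two structures is one group: the oxazol-2-yl member carries an oxazol-2-yl ring where the methoxymethyl member carries a methoxymethyl group. The ring has five atoms, among them one oxygen and one nitrogen; the methoxymethyl group is an open chain, a methylene carbon bound to an oxygen that bears a methyl group. On the left-hand side of each reaction stands a ketone, its carbonyl carbon C5 double-bonded to O2 and flanked by two methylene carbons. One of these, C1, holds a trimethylsilyl group through Si3; the other holds the changed group. On the right-hand side of each reaction stands a silyl enol ether, with C1 as a terminal methylene carbon on C5 and the trimethylsilyl group on O2. In both members the right-hand side has the Si3-O2 bond, absent on the left-hand side, and the Si3-C1 bond is gone. C1-C5 rises to a double bond and C5-O2 drops to a single bond. The changed group sits further off from these atoms on either side: it is bound to the methylene carbon next to C5, with that one carbon between the group and C5.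

The structures of reactants and products were optimised once, in the gas phase, and both media use them; neither the kind of energy nor the level changes: each number is an electronic reaction energy at B3LYP-D3(BJ)/def2-SVP; two reaction energies within 1.0 kcal/mol of each other are too close to call; otherwise the more negative one is named as the lower; right-hand side less left-hand side, taken between the reactant and the product, each at its lowest located minimum: that is either member's reaction energy.

The reaction energies in the gas phase are -7.2 kcal/mol (the oxazol-2-yl member) and -2.9 kcal/mol (the methoxymethyl member); the two differ by 4.3 kcal/mol, with the oxazol-2-yl member the lower.

In a conductor-like polarizable continuum model of acetonitrile the oxazol-2-yl member shows a reaction energy of -6.2 kcal/mol, the methoxymethyl member one of -1.7 kcal/mol; the difference comes to 4.5 kcal/mol, and the lower value belongs to the oxazol-2-yl member.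

The methoxymethyl member's reaction energy less the oxazol-2-yl member's equals the energy of an exchange on paper, in which the methoxymethyl member's reaction runs forwards and the oxazol-2-yl member's backwards.

The step from the gas phase to the conductor-like model of acetonitrile changes the reaction energy of the oxazol-2-yl member by +1.0 kcal/mol and that of the methoxymethyl member by +1.2 kcal/mol; the difference between the two changes by 0.2 kcal/mol, from +4.3 kcal/mol to +4.5 kcal/mol.

For 196 pairs from 185 reactions of the class, this change of medium shifts a reaction energy by 1.9 kcal/mol and the difference within a pair by 0.4 kcal/mol, median sizes; in eight pairs out of ten the difference changes by at most 0.7 kcal/mol; for the 145 pairs that can be ranked in the gas phase, the ranking in the conductor-like model of acetonitrile is the same in 135, reversed in none and too close to call in 10; that count includes this pair.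

For a pair of the class that was not counted, no correction is applied: the difference in the gas phase is taken over in the conductor-like model of acetonitrile, and eight times out of ten that misses by 0.7 kcal/mol or less; the ranking is kept in 135 of 145 ranked pairs; the 0.4 kcal/mol of a difference compares with 1.9 kcal/mol for a reaction energy on its own: at least double; the accuracy of the continuum model is not what these counts test.

Held against that rule, this pair's difference changes by 0.2 kcal/mol, within the rule's 0.7 kcal/mol; the oxazol-2-yl member stays the lower member, in the gas phase and in the conductor-like model of acetonitrile.

How often such an estimate holds was counted on some computed cases of the class; for further cases it may hold less often.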